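In `O=C[C@@H]1[O:5][CH2:7]1` a three-membered ring of two carbons and one oxygen carries a formyl group on the stereogenic carbon. The other ring carbon, C7, is a methylene bonded to the ring oxygen O5 and to the two hydrogens H7a and H7b. The products as drawn are `[H][H]` and `O=C[C@@H]1[O+:5]=[C-:7]1`. Both hydrogens thus leave from the same carbon: C7-H7b breaks, C7-H7a breaks, and H7b-H7a forms. In the drawn product C7 bears a formal negative charge and O5 a formal positive one, and C7-O5 rises to a double bond. The formyl group is drawn unchanged on both sides. At the saddle point C7, H7a and H7b make up a three-membered ring of reacting atoms, while the C7-O5 bond lies outside that ring.

The saddle point and the minima on either side of it were optimised at B3LYP-D3(BJ)/def2-SVP, and the remaining levels enter as single points on those structures. Two questions are then open for this one step. How high is the barrier for expelling both hydrogens from a single ring carbon? And how does the value quoted for it depend on the level at which it is evaluated? A convention is needed at this point: barriers are counted from the minimum at the reactant end of the path; unless something else is named they are given in electronic energy, in the gas phase, at B3LYP-D3(BJ)/def2-SVP.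

The shifts are taken up ahead of the absolute values. On the dispersion correction, at B3LYP-D3(BJ)/def2-SVP, in electronic energy, the D3(BJ) dispersion term moves the barrier, counted from the minimum at the reactant end of the path, by 0.9 kcal/mol, which counts as about the same. For the other level considered, set against B3LYP-D3(BJ)/def2-SVP, M06-2X/def2-TZVP//B3LYP-D3(BJ)/def2-SVP raises the barrier, counted from the minimum at the reactant end of the path, by 6.5 kcal/mol, both in electronic energy in the gas phase.

What these calculations show is limited to this saddle point and these three levels. For the absolute values, with the saddle point and the minima on both sides kept as optimised at B3LYP-D3(BJ)/def2-SVP, the barrier in electronic energy above the minimum at the reactant end of the path in the gas phase comes to 89.0 kcal/mol at B3LYP-D3(BJ)/def2-SVP, 89.9 kcal/mol at B3LYP/def2-SVP and 95.4 kcal/mol at M06-2X/def2-TZVP.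

The energy of the product pair relative to the epoxide remains to be stated. The geometry's own level yields a 71.1 kcal/mol reaction energy in electronic energy between the minima at the two ends of the path at B3LYP-D3(BJ)/def2-SVP in the gas phase. Removing the dispersion term leaves a 70.9 kcal/mol reaction energy in electronic energy between the minima at the two ends of the path at B3LYP/def2-SVP//B3LYP-D3(BJ)/def2-SVP in the gas phase. The third evaluation returns a 71.2 kcal/mol reaction energy in electronic energy between the minima at the two ends of the path at M06-2X/def2-TZVP//B3LYP-D3(BJ)/def2-SVP in the gas phase.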